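Let us start with what stands on the reacting atoms. In `O=[N+]([O-])/[CH:5]=[CH:7]/[CH:8]=[CH2:2]` a nitro group sits on C5, and the chain runs on through C7 and C8 to the unsubstituted methylene end C2. In `C1CC1[CH:9]=[O:4]` the carbonyl carbon C9 carries a cyclopropyl ring and is doubly bonded to O4. Joining the two gives `O=[N+]([O-])[C@@H:5]1[CH:7]=[CH:8][CH2:2][O:4][C@@H:9]1C1CC1`. C5-C9 forms and C2-O4 forms. C7-C8 rises to a double bond, while C5-C7, C8-C2 and C9-O4 each drop to a single bond. The reacting atoms form a ring of six atoms at the transition state, and its shape is endo.

What would one say about the height of the climb from the drawings alone? The forecaster reasoned that a carbonyl group is a poor partner for a diene. It thought that closing such a ring without a catalyst should cost a good deal. For the reaction energy, the forecaster argued that two π bonds are traded for two σ bonds. It reasoned that the carbonyl π bond is strong, and that the link between nitro group and diene would be lost, so the release of energy should stay limited.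

Now we need a convention: barriers are counted from the separated molecules; unless something else is named they are given in electronic energy, in the gas phase, at ωB97M-V/def2-TZVP//B3LYP-D3(BJ)/def2-SVP. For this saddle point we then write down a barrier of 25.5 kcal/mol in electronic energy above the separated molecules at ωB97M-V/def2-TZVP//B3LYP-D3(BJ)/def2-SVP in the gas phase. On that height, the blind forecast of 24.0 kcal/mol for the barrier in electronic energy above the separated molecules at ωB97M-V/def2-TZVP//B3LYP-D3(BJ)/def2-SVP in the gas phase lies 1.5 kcal/mol under the calculated value and counts as a hit. Across the whole step we have a reaction energy in electronic energy between the separate, relaxed molecules of the two sides at ωB97M-V/def2-TZVP//B3LYP-D3(BJ)/def2-SVP in the gas phase that comes to -24.2 kcal/mol. The blind forecast of -17.0 kcal/mol for the reaction energy in electronic energy between the separate, relaxed molecules of the two sides at ωB97M-V/def2-TZVP//B3LYP-D3(BJ)/def2-SVP in the gas phase lies 7.2 kcal/mol over the calculated value.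

That is one way to quote the barrier, and we walk on from it. Zero-point energy is the vibrational energy that a molecule keeps even in its lowest vibrational state. Once we include it, going from electronic energy to electronic energy with zero-point energy at B3LYP-D3(BJ)/def2-SVP in the gas phase raises the barrier, counted from the separated molecules, by 2.0 kcal/mol. One kind further, going from electronic energy to enthalpy at B3LYP-D3(BJ)/def2-SVP in the gas phase moves the barrier, counted from the separated molecules, by 1.0 kcal/mol, which counts as about the same. Next on the board, going from electronic energy to free energy (harmonic, 1 atm) at B3LYP-D3(BJ)/def2-SVP in the gas phase raises the barrier, counted from the separated molecules, by 15.5 kcal/mol. Changing the treatment of the low modes, we find that going from electronic energy to free energy (low modes after Grimme, 1 atm) at B3LYP-D3(BJ)/def2-SVP in the gas phase raises the barrier, counted from the separated molecules, by 16.0 kcal/mol. With the other standard state as well, the same saddle point stands at a barrier of 39.5 kcal/mol in free energy (low modes after Grimme, 1 M) above the separated molecules at ωB97M-V/def2-TZVP//B3LYP-D3(BJ)/def2-SVP in the gas phase.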